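`C[C:3]#[CH:2].C1CCC([S:6][OH:5])C1>>C/[CH:3]=[CH:2]/[S@:6](C1CCCC1)=[O:5]`

`C[C:3]#[CH:2].C1COC([S:6][OH:5])O1>>C/[CH:3]=[CH:2]/[S@:6](C1OCCO1)=[O:5]`

The pair shown is made of two reactions of a single class: from left to right as drawn, a syn addition of a sulfenic acid to an alkyne over five centres, giving the vinyl sulfoxide each time.

Same in both members: the left-hand side holds the alkyne, with the methyl group on C3 and a terminal hydrogen on C2, plus a sulfenic acid, in which S6 carries O5 and O5 carries H5. The right-hand side holds one molecule, the vinyl sulfoxide. Two bonds are new on the right: C3-H5 and C2-S6. O5-H5 is gone. C3-C2 is drawn triple on the left and double on the right, and the sulfur-oxygen bond is drawn single on the left and double on the right.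

The one thing changed is the group on S6: the cyclopentyl member has a cyclopentyl group there, the 1,3-dioxolan-2-yl member a 1,3-dioxolan-2-yl group. The cyclopentyl ring has five carbons. The ring of the 1,3-dioxolan-2-yl group has five atoms, three carbons and two oxygens, with both oxygens bonded to the attachment carbon. On each side of both reactions that ring carbon is bonded directly to S6, an atom whose bonds change; none of the ring's own bonds changes.

The reaction energies compared are electronic ones, from the single level B3LYP-D3(BJ)/def2-SVP; two reaction energies within 1.0 kcal/mol of each other are too close to call; otherwise the more negative one is named as the lower; a reaction energy is, for both members, the difference between the separate, relaxed molecules of the two sides, left-hand side subtracted from right-hand side; reactants and products keep their gas-phase structures, and the solvent model is applied to these in a single-point calculation.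

In the gas phase the cyclopentyl member shows a reaction energy of -27.7 kcal/mol, the 1,3-dioxolan-2-yl member one of -25.2 kcal/mol; the cyclopentyl member's reaction energy is the lower of the two, by 2.5 kcal/mol.

The reaction energies in a conductor-like polarizable continuum model of acetonitrile are -26.5 kcal/mol (the cyclopentyl member) and -23.7 kcal/mol (the 1,3-dioxolan-2-yl member); the two differ by 2.8 kcal/mol, with the cyclopentyl member the lower.

Run the 1,3-dioxolan-2-yl member's reaction forwards and the cyclopentyl member's backwards, on paper: the energy of that exchange is the 1,3-dioxolan-2-yl member's reaction energy less the cyclopentyl member's.

On going from the gas phase to the conductor-like model of acetonitrile the reaction energy of the cyclopentyl member shifts by +1.2 kcal/mol, the one of the 1,3-dioxolan-2-yl member by +1.5 kcal/mol; the difference was +2.5 kcal/mol and becomes +2.8 kcal/mol: a change of 0.3 kcal/mol.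

From 172 reactions of this class 217 pairs were formed and counted: the median sizes are 0.7 kcal/mol for the shift of a reaction energy and 0.5 kcal/mol for the change of a difference; in eight pairs out of ten the change stays at 0.9 kcal/mol or less; a lower member can be named in the gas phase in 144 pairs: in the conductor-like model of acetonitrile the same member is lower in 133, the other in none, and the call is too close in 11; that count includes this pair.

For a pair of the class that was not counted, the difference in the gas phase is kept as the estimate in the conductor-like model of acetonitrile, with 0.9 kcal/mol either way covering eight cases out of ten; of the 144 ranked pairs the ranking survives in 133; single reaction energies are shifted more, but less than twice as much: 0.7 kcal/mol against 0.5 kcal/mol in the median; the 0.9 kcal/mol reflects how the differences scatter, not how accurate the continuum model is.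

This pair's own difference changes by 0.3 kcal/mol between the two settings, within the rule's 0.9 kcal/mol; and the cyclopentyl member keeps the lower reaction energy from the gas phase to the conductor-like model of acetonitrile.

How often such an estimate holds was counted on some computed cases of the class; for further cases it may hold less often.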